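`N#C[C:8]1=[CH:7][CH:4]=[CH:6]C1.COC[C:9](C)=[S:3]`

How do I read the barrier of this step, and what margin do I keep on a further step of its class?

Take the ring of reacting atoms at the saddle point: it has six members, C8, C7, C4, C6, S3 and C9, all marked in the reaction as drawn, `N#C[C:8]1=[CH:7][CH:4]=[CH:6]C1.COC[C:9](C)=[S:3]>>COC[C@:9]1(C)[C@:8]2(C#N)C[C@@H:6]([CH:4]=[CH:7]2)[S:3]1`. The step drawn here, read from left to right, is a hetero-Diels-Alder reaction of a diene with a thiocarbonyl compound. The diene, `N#C[C:8]1=[CH:7][CH:4]=[CH:6]C1`, is a five-membered carbon ring with the double bonds C8-C7 and C4-C6; a methylene group joins C6 to C8, and C8 bears the cyano group. The thiocarbonyl compound, `COC[C:9](C)=[S:3]`, has C9 doubly bonded to S3, and C9 bears a methyl group and a methoxymethyl group. Two bonds form: C8-C9 joins the cyano-bearing end of the diene to the thiocarbonyl carbon, and C6-S3 joins the other end of the diene to sulfur. C9-S3 drops to a single bond. C8-C7 and C4-C6 each drop to a single bond, and C7-C4 rises to a double bond. The product is bridged: C8 now bears the cyano group and C9, C9 bears S3 as well as its methyl and methoxymethyl groups, and C6 bears S3 and one hydrogen. The transition state is exo, with the methoxymethyl group as the reference group.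

One level throughout, B3LYP-D3(BJ)/def2-SVP, geometries and harmonic frequencies included; 298.15 K, ideal gases at 1 atm each; in this class two molecules meet at the saddle point; each barrier is taken from the separated molecules. A free energy of activation holds more than the electronic barrier: the changes in zero-point energy and thermal enthalpy, and the entropy change times minus the temperature. For this step the calculation gives 4.3 kcal/mol in electronic energy and 19.9 kcal/mol in free energy: its correction is +15.6 kcal/mol. At the saddle point the two partners travel and tumble as one body; the free motion that is lost shows in the entropy term, +14.5 kcal/mol by itself. In the 148 steps counted for this class the median correction is +14.7 kcal/mol, four in five from +13.8 kcal/mol to +15.8 kcal/mol; this step's correction lies inside that range. Once 14.7 kcal/mol was added, the electronic barrier came within the margin, 1.1 kcal/mol, of the barrier in free energy in at least four of five counted steps; estimate a further step likewise. The rule's answer for this step is 19.0 kcal/mol, the calculated barrier 19.9 kcal/mol; they part by 0.9 kcal/mol: inside the margin.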